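In the reaction `[CH:2]#[N+:1][O-:4].c1coc([CH:8]=[S:5])n1>>c1coc([C@@H:8]2[O:4][N:1]=[CH:2][S:5]2)n1`, the carbon C8 of the thioaldehyde carries one hydrogen and an oxazole ring, joined through the ring carbon that stands between the ring oxygen and the ring nitrogen. Its double bond runs to S5, a sulfur with no other neighbour. The second molecule is the parent nitrile oxide, a chain of three heavy atoms. At one end stands C2, which bears a hydrogen and a triple bond to N1. In the middle stands N1, with a positive formal charge. At the other end stands O4, with a negative formal charge. C2 and O4 are the two atoms of this chain that take up the carbon-sulfur double bond of the thioaldehyde. C2-S5 forms at the sulfur, and O4-C8 forms at the carbon that carries the oxazole ring. S5-C8 drops to a single bond, and C2-N1 drops from a triple to a double bond. The product holds a new ring of five atoms, closed by the two new bonds, and its N1 and O4 are drawn without formal charges. C8 now bears hydrogen, the oxazole ring, O4 and S5, and it is drawn as a stereocentre of one configuration.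

For this reaction's class there is a card (the numbers of one class's reactions, counted together), made from 34 reactions that we computed ourselves; as drawn, each is a 1,3-dipolar cycloaddition of a nitrile oxide to a thiocarbonyl group; all of them pair a nitrile oxide with thioformaldehyde, a thioaldehyde whose thioformyl group stands on a saturated carbon or an aromatic ring, or a thioketone; in all they have 5 to 10 non-hydrogen atoms. Measured from the separated molecules, every barrier here is an electronic energy at ωB97M-V/def2-TZVP//B3LYP-D3(BJ)/def2-SVP in the gas phase. The card's median barrier is 2.5 kcal/mol, and eight of ten of its barriers lie between 0.9 kcal/mol and 5.2 kcal/mol. As an estimate for a member left out, the median of the others has a mean absolute error of 1.2 kcal/mol; for 79% of the members it lies within two kcal/mol. The card's estimate for this reaction, made without it, comes to 2.5 kcal/mol. The barrier that the calculation finds for this reaction is 5.2 kcal/mol. That lies at the upper edge of the span of the card's middle eight tenths, within 0.1 kcal/mol of that end. The estimate stands 2.7 kcal/mol too low, which is larger than the 1.2 kcal/mol that the card errs by on the mean. At the saddle point, the card has C2-S5 between 2.45 Å and 2.55 Å in eight of ten reactions and estimates 2.49 Å; calculated: 2.36 Å; the card has O4-C8 between 2.28 Å and 2.46 Å in eight of ten reactions and estimates 2.36 Å; calculated: 2.51 Å.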